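What changes in this step, bond by bond, and what barrier does it have? Let us take it slowly, beginning with what sits on each carbon that reacts, in the reaction as drawn: `O=[C:8]=[CH2:2].C[Si](C)(C)[C:4]#[CH:3]>>C[Si](C)(C)[C:4]1=[CH:3][C:8](=O)[CH2:2]1`. The step drawn here, read from left to right, is a [2+2] cycloaddition of a ketene with an alkyne to a cyclobutenone.

The ketene `[CH2:2]=[C:8]=O` is a chain of three heavy atoms, the oxygen, C8 and C2, joined by two double bonds. C8 stands between the oxygen and C2: it bears the oxygen and carries no hydrogen. C2 is the methylene end, with two hydrogens on it. The alkyne `[CH:3]#[C:4][Si](C)(C)C` has a triple bond between C3 and C4. C4 bears the trimethylsilyl group, attached through silicon, and C3 bears one hydrogen. The two ends of the alkyne differ in what they carry, and the labels tell us which end meets which end of the ketene.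

Now trace those labels across the arrow. C2, the methylene end, forms a new bond to C4, the carbon with the trimethylsilyl group. C8 forms a new bond to C3, the carbon with the hydrogen. Two bonds form, both between carbon atoms. C2-C8 drops to a single bond, and C3-C4 drops to a double bond. The carbon-oxygen double bond on C8 stands on both sides of the arrow, as does the bond from C4 to silicon.

What is new in the product `C[Si](C)(C)[C:4]1=[CH:3][C:8](=O)[CH2:2]1` is its ring of four carbon atoms. In that ring, C8 is now a carbonyl carbon, C2 a methylene group between two ring carbons, and C3 and C4 the two ends of the ring double bond, with the hydrogen on C3 and the trimethylsilyl group on C4.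

Electronic energies in the gas phase, barriers from the separated molecules; both levels on geometries from B3LYP-D3(BJ)/def2-SVP. At B3LYP/def2-SVP this step's barrier is 26.2 kcal/mol, at B3LYP-D3(BJ)/def2-SVP 20.3 kcal/mol: a move by -5.9 kcal/mol. The class's own record, 70 steps computed alike: a median move of -6.3 kcal/mol, eight of ten from -8.0 kcal/mol to -4.7 kcal/mol: this step lies inside that span. The barrier at B3LYP/def2-SVP with the class's median added came within 1.7 kcal/mol of the barrier at B3LYP-D3(BJ)/def2-SVP in eight of ten or more of these steps: allow for as much on a next step of the class. This step's own sum, 19.9 kcal/mol, misses its barrier at B3LYP-D3(BJ)/def2-SVP by 0.4 kcal/mol: within the allowance; without the median added the miss is 5.9 kcal/mol; this step is one of the 70 steps counted.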